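The forecaster thought of the central ketene carbon the moment it saw these two structures. Partner A is `O=[C:1]=[C:2](Cl)Cl`, which bears C1 and C2, and partner B is `CCC[CH:5]=[O:3]`, which bears O3 and C5. The drawn product is a four-membered lactone that keeps the propyl chain and both chlorines. Reading the labels, C2 carries the two chlorines, C5 carries the propyl chain, and C1 keeps its outer oxygen as a carbonyl. Two bonds form, C1-O3 and C2-C5, and C2-C1 and C5-O3 each drop to a single bond.

The forecaster reasoned that the two chlorines on C2 would pull electron density out of the cumulated system. It reasoned that C1 should then be strongly electrophilic and that O3 should attack it with a lone pair. The forecaster expected C1-O3 to be the tight contact at the transition state. The forecaster argued that C2 and C5 would both be electrophilic in the reactants (a mistake, since C2 is the ketene's nucleophilic carbon), and it expected C2-C5 to stay long at that point. The forecaster expected a real cost in closing a four-membered ring on an aldehyde with no acid to help. It expected a further charge for bringing two molecules into one. The forecaster thought the two chlorines should pay some of that back by making the ketene a keener electrophile. The propyl chain was thought to play no part. The forecaster concluded that one bond largely made and the other still partly made would give a central transition state.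

Now the saddle point as the calculation has it. The optimised structure has C1-O3 at 1.57 Å at the transition state. The forecast of 1.85 Å for C1-O3 was 0.28 Å too long. The same bond then appears as C1-O3 at 1.36 Å at the product end of the path. The carbon-carbon contact is the next distance to read, and the saddle point has C2-C5 at 2.58 Å at the transition state. The forecast of 2.35 Å for C2-C5 was 0.23 Å too short. In the ring the calculation then has C2-C5 at 1.55 Å at the product end of the path.

Distances alone leave open how much electron density has moved and how much bonding exists at that point. The bond orders are of Wiberg's kind, in the IAO basis and the charges are IAO charges, at B3LYP-D3(BJ)/def2-SVP. Partner A has taken up 0.22 e of charge at the transition state, and partner B has given up 0.22 e of charge at the transition state. On the oxygen, the calculation has O3 with a charge of -0.38 e at the reactant end of the path and O3 with a charge of -0.28 e at the transition state. Turning to the bonds at the saddle point, the bond order of C1-O3 at the transition state, 0.65, is larger than that of C2-C5, 0.22. The two bonds drawn double in the partners stand at a bond order of 1.30 for C2-C1 at the transition state and a bond order of 1.40 for C5-O3. How far has each new bond come? C2-C5 has covered 23% of the way to its product bond order, and C1-O3 has covered 61% of the way to its product bond order. On average the two forming bonds stand at 42% of their change in bond order. Along the path the bonds change in one stage. The blind forecast that the transition state would be central holds: the transition state is central.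

That leaves the energy, which is what a chemist planning this ring closure wants to know. Barriers are counted from the complex of the two partners; unless something else is named they are given in free energy (low modes after Grimme, 1 M), in the gas phase, at ωB97M-V/def2-TZVP//B3LYP-D3(BJ)/def2-SVP. The whole step comes with a reaction energy in free energy (low modes after Grimme, 1 M) between the minima at the two ends of the path at ωB97M-V/def2-TZVP//B3LYP-D3(BJ)/def2-SVP in the gas phase that comes to -32.9 kcal/mol. A check on the surroundings comes next, with continuum models standing in for two solvents. Going from the gas phase to the SMD (solvation model based on density) continuum model of toluene at B3LYP-D3(BJ)/def2-SVP, in electronic energy, lowers the barrier, counted from the separated molecules, by 1.3 kcal/mol. Going from the gas phase to the SMD (solvation model based on density) continuum model of acetonitrile at B3LYP-D3(BJ)/def2-SVP, in electronic energy, lowers the barrier, counted from the separated molecules, by 3.6 kcal/mol. The last question is how much the figure for the climb depends on the functional. On the geometries optimised at B3LYP-D3(BJ)/def2-SVP, the saddle point's and those of the minima on both sides, the barrier in free energy (low modes after Grimme, 1 M) above the complex of the two partners in the gas phase comes to 24.7 kcal/mol at B3LYP-D3(BJ)/def2-SVP, 21.1 kcal/mol at PBE0-D3(BJ)/def2-SVP, 21.2 kcal/mol at PBE0-D3(BJ)/def2-TZVP, 27.0 kcal/mol at ωB97X-D/def2-SVP and 26.9 kcal/mol at ωB97M-V/def2-TZVP. The blind forecast of 25.0 kcal/mol for the barrier in free energy (low modes after Grimme, 1 M) above the complex of the two partners at ωB97M-V/def2-TZVP//B3LYP-D3(BJ)/def2-SVP in the gas phase was 1.9 kcal/mol too low, which counts as a hit.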